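Groups on the reacting atoms, straight off the drawing: `N#Cc1ccc([C:9]#[N+:3][S-:7])cc1.C[C:1]#[C:6]Br>>C[c:1]1[s:7][n:3][c:9](-c2ccc(C#N)cc2)[c:6]1Br`. As drawn, from left to right, this step is a 1,3-dipolar cycloaddition of a nitrile sulfide to an alkyne. In `N#Cc1ccc([C:9]#[N+:3][S-:7])cc1`, C9 carries a phenyl ring with a cyano group at the para position and is triple-bonded to N3, which bears the formal plus charge. S7 is bonded to N3 alone and bears the formal minus charge. The other partner, `C[C:1]#[C:6]Br`, is a bromoalkyne whose triple bond joins C1 and C6: C1 carries a methyl group, C6 a bromine atom. Neither alkyne carbon has a hydrogen on it. Two bonds form. C9-C6 forms between the carbon bearing the aryl group and the carbon bearing bromine. S7-C1 forms between the terminal sulfur and the carbon bearing methyl. C9-N3 is triple in the nitrile sulfide and a ring bond in the product. C6-C1 is triple in the alkyne and a ring bond in the product. The product, `C[c:1]1[s:7][n:3][c:9](-c2ccc(C#N)cc2)[c:6]1Br`, is a neutral isothiazole, a five-membered ring. Sulfur and nitrogen are neighbours in it, and C6, with its bromine, lies between C1 and C9. The formal charges on N3 and S7 are absent from the drawn product. A solvent model enters by single points alone, on the geometries optimised in the gas phase; the barriers told here are electronic energies, all at B3LYP-D3(BJ)/def2-SVP; every barrier is taken from the separated molecules. The barrier of this step is 9.0 kcal/mol in the gas phase, 10.2 kcal/mol in a conductor-like polarizable continuum model of toluene, and the shift is +1.2 kcal/mol. Looking at all 413 counted steps of this class, the same change of medium shifts the barrier by +1.3 kcal/mol in the median, and by +1.0 kcal/mol to +2.0 kcal/mol in eight of ten; this step is one of the counted; it lies within that span. Where a further step of this class comes in, the barrier in the conductor-like model of toluene is estimated as the one in the gas phase plus 1.3 kcal/mol; that estimate has a margin of 0.7 kcal/mol, the span's greatest distance from the median; the margin takes up the spread of the shift: how near a continuum model comes to a real solvent is another matter; the margin of this class is larger than half of its median shift (0.7 kcal/mol against 1.3 kcal/mol): in eight of ten counted steps the barrier shifts the same way, by +1.0 kcal/mol at one end and +2.0 kcal/mol at the other. Taking this step as the case, 9.0 kcal/mol plus 1.3 kcal/mol is 10.3 kcal/mol; in the conductor-like model of toluene the calculation finds 10.2 kcal/mol, a distance of 0.1 kcal/mol, inside the margin; with nothing added the gap would be 1.2 kcal/mol.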